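`C[C:8](C)=[NH:7].[H]/N=[CH:2]\[NH:1]C`

Two methyl groups sit on the carbon C8 of the imine, and a methyl group and a hydrogen sit on the nitrogen N1 of the amidine, in `C[C:8](C)=[NH:7].[H]/N=[CH:2]\[NH:1]C>>[H]/N=[CH:2]\[NH:7][C:8](C)(C)[NH:1]C`. What changes in this step is this: two carbon-nitrogen bonds form, a carbon-nitrogen bond breaks and a carbon-nitrogen double bond becomes a single bond; the class of this step holds steps that start from two molecules, taken from a public data set and computed anew, that share one pattern of such changes with it. The class takes in which changing bonds share an atom and leaves out all else in a structure; in size the members go up to 10 non-hydrogen atoms. The imine is that of acetone: C8 carries a double bond to N7, and N7 carries one hydrogen. The amidine is a formamidine. Its carbon C2 carries one hydrogen, a double bond to an imino nitrogen with a hydrogen of its own, and a single bond to N1. N1-C8 forms, joining the methyl-bearing nitrogen of the amidine to the imine carbon. C2-N7 forms, joining the amidine carbon to the imine nitrogen. N1-C2 breaks, and C8-N7 drops to a single bond. At the saddle point the reacting atoms N1, C2, N7 and C8 make up a ring of four atoms. In the product, C8 bears the two methyl groups and the nitrogens N1 and N7, and C2 bears N7 in place of N1. In this class two molecules meet at the saddle point; its barriers here are measured from the separated molecules, at B3LYP-D3(BJ)/def2-SVP, gas phase, on that level's own geometries and harmonic frequencies. Vibrations keep half a quantum each even at absolute zero: the zero-point energy; its change on the way to the saddle point goes into the barrier. In electronic energy the barrier is 51.0 kcal/mol, with zero-point energy 52.7 kcal/mol: this step's correction comes to +1.7 kcal/mol. 102 steps of the class are counted: their median correction is +1.2 kcal/mol, and four of five run from +0.1 kcal/mol to +1.9 kcal/mol; this step's correction lies inside that range. For a further step of the class: its electronic barrier plus 1.2 kcal/mol, margin 1.1 kcal/mol: enough in at least four of five counted steps. Tried on this step: 51.0 kcal/mol and 1.2 kcal/mol add up to 52.2 kcal/mol; the calculation gives 52.7 kcal/mol: 0.5 kcal/mol off, inside the margin.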